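The question is how high the barrier of the step `CO[B:4](OC)[CH2:2][C:8]#[C:9]C1CC1.[CH2:7]=[O:5]>>CO[B:4](OC)[O:5][CH2:7][C:9](C1CC1)=[C:8]=[CH2:2]` lies and what its transition state looks like.

At first sight of the two structures the forecaster pictured a closed cycle in which boron would act as a Lewis acid on the carbonyl oxygen as the new carbon-carbon bond was built. The step drawn here, read from left to right, is a propargylboration of an aldehyde, in which the far end of the triple bond takes the carbonyl carbon over a ring of six. Partner A is `CO[B:4]([CH2:2][C:8]#[C:9]C1CC1)OC`, which bears C2, B4, C8 and C9, and partner B is `[CH2:7]=[O:5]`, which bears O5 and C7. Partner A has boron on C2 with two methoxy groups, C2 joined to C8, a triple bond from C8 to C9, and a cyclopropyl group on C9. Partner B brings the double bond between C7 and O5. As drawn, C9-C7 forms, B4-O5 forms and C2-B4 breaks. The triple bond C9-C8 becomes a double bond, C8-C2 rises to a double bond, and O5-C7 drops to a single bond.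

The forecaster reasoned that the two methoxy groups would temper the acidity of boron and raise the barrier. It reasoned that the carbonyl carbon would be strongly electrophilic and open to approach. The forecaster thought that the cyclopropyl group would stabilize the allene character developing at C9. The forecaster concluded that the barrier should come from these effects set against each other. For the geometry, the forecaster expected boron-oxygen coordination to run ahead of carbon-carbon bonding. It reasoned that B4-O5 should already be close to a dative bond. The forecaster expected C2-B4 to be moderately stretched and still unbroken. The forecaster concluded that the transition state should be central rather than late because bonding at oxygen would be advanced while the other two bonds would be only partway along. It also reasoned that the strongly exothermic character of the step should point the same way.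

What follows is electronic energy at ωB97M-V/def2-TZVP on geometries from B3LYP-D3(BJ)/def2-SVP in the gas phase wherever nothing else is named, with each barrier counted from the complex of the two partners. The path has a single stage, and its saddle point has a single imaginary frequency of 194i cm-1. The climb to that saddle point comes out as a barrier of 10.0 kcal/mol in electronic energy above the complex of the two partners at ωB97M-V/def2-TZVP//B3LYP-D3(BJ)/def2-SVP in the gas phase. The blind forecast of 14.0 kcal/mol for the barrier in electronic energy above the complex of the two partners at ωB97M-V/def2-TZVP//B3LYP-D3(BJ)/def2-SVP in the gas phase lies 4.0 kcal/mol over the calculated value. Past the saddle point comes a reaction energy of -41.4 kcal/mol in electronic energy between the minima at the two ends of the path at ωB97M-V/def2-TZVP//B3LYP-D3(BJ)/def2-SVP in the gas phase.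

What does the climb pay for? The electronic distortion energy of partner B at B3LYP-D3(BJ)/def2-SVP in the gas phase, 6.6 kcal/mol, is smaller than that of partner A, 34.5 kcal/mol. Set against these stands an electronic interaction energy of -41.6 kcal/mol between the two distorted partners at the transition state at B3LYP-D3(BJ)/def2-SVP in the gas phase. Which frontier pairing lies closest? The gap from the HOMO of partner B to the LUMO of partner A at B3LYP-D3(BJ)/def2-SVP, 8.5 eV, is larger than the gap from the HOMO of partner A to the LUMO of partner B at B3LYP-D3(BJ)/def2-SVP, 4.9 eV.

Now the bonds at boron. The optimised structure has B4-O5 at 1.59 Å at the transition state, against B4-O5 at 1.37 Å at the product end of the path. The blind forecast of 1.62 Å for B4-O5 at the transition state is 0.03 Å longer than the calculated value and counts as a hit. The bond that leaves boron comes out with C2-B4 at 1.73 Å, against C2-B4 at 1.60 Å at the reactant end of the path. The blind forecast of 1.72 Å for C2-B4 at the transition state is 0.01 Å shorter than the calculated value and counts as a hit. For the new carbon-carbon bond the saddle point has C9-C7 at 2.26 Å, against C9-C7 at 1.52 Å at the product end of the path. Of the stretching of the three forming and breaking bonds in the imaginary mode, C9-C7 makes up 79%.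

Charges are IAO charges and bond orders are Wiberg bond orders in the IAO basis, at B3LYP-D3(BJ)/def2-SVP. Along the carbon chain the computed structure carries a C9-C8 bond order of 2.43 at the transition state and a C8-C2 bond order of 1.22. B4-O5 has covered 57% of the way to its product bond order; C9-C7 has covered 25% of the way to its product bond order; C2-B4 has covered 24% of the way to its product bond order. At the transition state, C9-C7 is less advanced than B4-O5, and at the transition state, C2-B4 is less advanced than B4-O5. The three forming and breaking bonds have made 36% of their change in bond order on average at the transition state. As to where the saddle point lies on the path, the blind forecast that the transition state would be central does not hold: the transition state is early.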